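What the forecaster could see was the pair of drawn structures, the list of bonds that change, and the level and medium; what it could not see was any number of the calculation. The reactant is `[H]/[N:6]=[C:7](/C)C(=C)[CH:4](N)[OH:5]`, and the product is `C=C([CH:7](C)[NH2:6])[C:4](N)=[O:5]`. Read off the drawing, C4 carries an amino group, the hydrogen H4 and the hydroxyl oxygen O5, which bears H5. One carbon further on, past the carbon of the terminal alkene, stands C7 with its methyl group and its double bond to N6. In the step, C4-H4 breaks and C7-H4 forms, while O5-H5 breaks and N6-H5 forms. On the drawing, C4-O5 rises to a double bond and C7-N6 drops to a single bond. The whole reaction reads `[H]/[N:6]=[C:7](/C)C(=C)[CH:4](N)[OH:5]>>C=C([CH:7](C)[NH2:6])[C:4](N)=[O:5]`.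

The forecaster reasoned that the two transfers are coupled. It thought that H5 moving toward N6 would make C7 ready to accept H4 as a hydride. It reasoned that the departure of H4 would let O5 give up its proton. The forecaster pictured the transfer of H5 as running through a comfortable ring, and it expected the proton to be close to N6 at the saddle point. The forecaster judged the transfer of H4 to be a shift across the central carbon through a tight arrangement of four atoms, and it expected this part to carry the main share of the barrier. H4 was expected to sit about midway between C4 and C7. On the position of the saddle point, the forecaster argued that the release of energy would pull it toward the reactant side, while it thought that the hydride shift would demand progress; it concluded that the transition state would be central.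

In the calculation the reacting atoms form a ring of six atoms at the transition state. Geometry comes before energy. The hydrogen H4 starts with C4-H4 at 1.11 Å at the reactant end of the path, and the optimised saddle point shows C4-H4 at 1.67 Å at the transition state and C7-H4 at 1.48 Å. The forecast of 1.40 Å for C7-H4 came out 0.08 Å too short, which counts as a hit. The other hydrogen begins with O5-H5 at 0.97 Å at the reactant end of the path. At the saddle point one finds O5-H5 at 1.03 Å at the transition state and N6-H5 at 1.74 Å. On this second distance, the forecast of 1.15 Å for N6-H5 came out 0.59 Å too short.

How high does the saddle point lie? For what follows, energies are given in electronic energy at ωB97M-V/def2-TZVP//B3LYP-D3(BJ)/def2-SVP in the gas phase, unless something else is named, and a barrier is counted from the minimum at the reactant end of the path. With the geometries fixed, the functional can be varied: keeping the structures of the saddle point and of the minima on both sides as B3LYP-D3(BJ)/def2-SVP gave them, the barrier in electronic energy above the minimum at the reactant end of the path in the gas phase is 58.7 kcal/mol at B3LYP-D3(BJ)/def2-SVP, 66.1 kcal/mol at M06-2X/def2-TZVP and 65.2 kcal/mol at ωB97M-V/def2-TZVP. Concerning the height, the blind forecast of 40.0 kcal/mol for the barrier in electronic energy above the minimum at the reactant end of the path at ωB97M-V/def2-TZVP//B3LYP-D3(BJ)/def2-SVP in the gas phase came out 25.2 kcal/mol too low. The step as a whole has a reaction energy in electronic energy between the minima at the two ends of the path at ωB97M-V/def2-TZVP//B3LYP-D3(BJ)/def2-SVP in the gas phase that comes to -26.7 kcal/mol.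

There remains the question of how far each bond has come at the saddle point. Here the bond orders are of Wiberg's kind, in the IAO basis and the charges are IAO charges, at B3LYP-D3(BJ)/def2-SVP. For the hydrogen that travels between the carbons, C4-H4 has made 67% of its change in bond order at the transition state, and C7-H4 has made 48% of its change in bond order. For the hydrogen that travels from oxygen to nitrogen, O5-H5 has made 21% of its change in bond order, and N6-H5 has made 17% of its change in bond order. The computed path adds that along the path O5-H5 lags behind C4-H4 and that along the path N6-H5 lags behind C7-H4. The spread among the four bonds is expressed by a synchronicity of 0.67 at the transition state. Over the set, on average the four forming and breaking bonds stand at 38% of their change in bond order at the transition state. As to where the saddle point stands on the path, the blind forecast that the transition state would be central does not hold: this is an early transition state.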